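Read from the drawing, the reacting atoms of this step sit among an acetyl group, an amide hydrogen, a methyl group and a cyclopropane ring: `C[C:8](=O)[NH:3][C:4]1(C)C[CH2:2]1>>[H]/[N:3]=[C:4](\C)C[CH2:2][C:8](C)=O`.

The bonds that change in this step: a carbon-carbon bond forms, a carbon-carbon bond breaks, a carbon-nitrogen bond breaks and a carbon-nitrogen single bond becomes a double bond; the members of its class, steps that start from one molecule, drawn from two public data sets and recomputed here, share this pattern. In the steps of one class the same bonds change and the same ones share an atom; the members have at most 10 non-hydrogen atoms.

The reactant is a secondary amide whose nitrogen N3 links the acetyl group to the cyclopropane ring. C8 is the carbonyl carbon of that acetyl group, and it bears the oxygen, a methyl group and N3. N3 bears one hydrogen. C4 is the ring carbon on the nitrogen. It carries a methyl group and two ring bonds, one to the methylene carbon C2 and one to the unlabelled ring methylene. C2 is bonded to that unlabelled methylene as well.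

In this step C4-C2 breaks and the three-membered ring opens. N3-C8 breaks and C2-C8 forms, while C4-N3 rises to a double bond. At the saddle point C2, C4, N3 and C8 form a ring of four atoms. The product is an open-chain ketone and imine: the new bond joins the methylene C2 to the carbonyl carbon C8, and the imine nitrogen N3 bears one hydrogen.

In this class one molecule passes through the saddle point; level, geometries and harmonic frequencies: B3LYP-D3(BJ)/def2-SVP, gas phase; both barriers count from the minimum at the reactant end of the path. The zero-point energy is the vibrational energy left at absolute zero; the saddle point's share less the starting point's is added to the electronic barrier. With zero-point energy the barrier of this step reads 69.8 kcal/mol, in electronic energy 72.1 kcal/mol: they differ by the correction, -2.3 kcal/mol. -3.2 kcal/mol is the median correction over 151 of the class's steps, and -4.2 kcal/mol to -2.4 kcal/mol holds four in five of them; the step told here lies over that range. An estimate for a further step of the class: its electronic barrier with 3.2 kcal/mol taken off, give or take 1.0 kcal/mol; at least four counted steps in five bear that out. What the median correction gives here, 68.9 kcal/mol, misses the computed 69.8 kcal/mol by 0.9 kcal/mol: inside the margin; the margin is the longer of that range's two sides from the median, so a step beyond the end nearer the median can still lie inside it.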